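A student asks: in `c1ccc([C:4]2=[CH:1][C@H:9]3O[C@@H:5]2[CH:3]=[CH:2]3)nc1>>o1[cH:5][cH:3][cH:2][cH:9]1.c1ccc([C:4]#[CH:1])nc1`, how high is the barrier, and what does the transition state look like?

The forecaster thought of furan at once. It reasoned that the cost of stretching the bonds would be partly paid back as that ring took shape along the path.

Before we follow that thought, let us read the drawing slowly, the way you would with a pencil in your hand. The reactant is bicyclic: an oxygen bridge spans a six-membered carbon ring. C5 and C9 are the bridgeheads, joined through the oxygen atom, through C3 and C2, and through C4 and C1. C4 carries the pyridine ring, and C1 carries a hydrogen atom. On the way to the products, C5-C4 and C9-C1 break. C5-C3 and C2-C9 rise to double bonds, C3-C2 drops to a single bond, and C1-C4 becomes a triple bond. The oxygen atom with C5, C3, C2 and C9 leaves as furan, `c1ccoc1`, and C4 and C1 stay with the pyridine ring in `C#Cc1ccccn1`.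

As drawn, from left to right, this step is a retro-Diels-Alder loss of an alkyne from a 7-oxanorbornadiene to a furan.

Now back to the forecast, starting with the height of the barrier. The forecaster argued that the oxygen bridge and the two ring double bonds should raise the energy of the bicyclic reactant. It thought that conjugation of the new triple bond with the pyridine ring would further favour the alkyne. It judged that the cost of breaking two carbon-carbon single bonds at once would stand against these gains. The barrier should then come out slightly below that of an unsubstituted carbocyclic analogue.

The two breaking bonds came next. The forecaster expected the pyridyl group on C4 to make them unequal. It reasoned that radical or partial charge character at C4 would spread into the pyridine ring, so that C5-C4 should be the longer bond at the transition state. The forecaster expected C9-C1 to stretch somewhat less, with only an unsubstituted carbon at its end. Both bonds should stand well beyond a normal single bond by then. The forecaster concluded that the transition state would be late, on the product side of the path.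

Now let us take the calculation one question at a time, beginning with the energies. The level is ωB97M-V/def2-TZVP//B3LYP-D3(BJ)/def2-SVP in the gas phase and the energies are given in electronic energy, unless something else is named; a barrier is counted from the minimum at the reactant end of the path.

How high is the climb? With the saddle point and the minima on both sides kept as optimised at B3LYP-D3(BJ)/def2-SVP, the barrier in electronic energy above the minimum at the reactant end of the path in the gas phase comes to 35.9 kcal/mol at B3LYP-D3(BJ)/def2-SVP, 37.4 kcal/mol at B3LYP/6-31G(d), 37.3 kcal/mol at B3LYP-D3(BJ)/6-31G(d), 42.4 kcal/mol at ωB97X-D/6-311+G(d,p) and 41.4 kcal/mol at ωB97M-V/def2-TZVP.

The blind forecast of 29.0 kcal/mol for the barrier in electronic energy above the minimum at the reactant end of the path at ωB97M-V/def2-TZVP//B3LYP-D3(BJ)/def2-SVP in the gas phase was 12.4 kcal/mol too low.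

The two ends of the path are separated by a reaction energy of 14.5 kcal/mol in electronic energy between the minima at the two ends of the path at ωB97M-V/def2-TZVP//B3LYP-D3(BJ)/def2-SVP in the gas phase.

You may also ask what a continuum around the molecule does. Going from the gas phase to the SMD (solvation model based on density) continuum model of acetonitrile at B3LYP-D3(BJ)/def2-SVP, in electronic energy, raises the barrier, counted from the reactant at its lowest located minimum, by 1.8 kcal/mol.

Going from the gas phase to the SMD (solvation model based on density) continuum model of toluene at B3LYP-D3(BJ)/def2-SVP, in electronic energy, raises the barrier, counted from the reactant at its lowest located minimum, by 1.5 kcal/mol.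

Let us go back to the two bonds that break. Begin at the bicyclic reactant, which has C5-C4 at 1.55 Å at the reactant end of the path and C9-C1 at 1.55 Å.

The computed structure of the saddle has C5-C4 at 2.12 Å at the transition state.

The forecast of 2.28 Å for C5-C4 was 0.16 Å too long.

At the other bridgehead the optimised structure shows C9-C1 at 2.19 Å.

The forecast of 2.12 Å for C9-C1 was 0.07 Å too short, which counts as a hit.

Set side by side, C9-C1 at the transition state, 2.19 Å, is longer than C5-C4, 2.12 Å. The forecast that C5-C4 would be the longer bond does not hold.

Lengths are one measure, and there is a second one to look at. By bond order is meant the Wiberg bond order in the IAO basis, by charge the IAO charge, at B3LYP-D3(BJ)/def2-SVP.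

The two breaking bonds stand at a C5-C4 bond order of 0.39 at the transition state and a C9-C1 bond order of 0.38.

Put directly, the bond order of C5-C4 at the transition state, 0.39, and that of C9-C1, 0.38, are about the same.

Around the carbon chain of the future furan, the structure carries a C5-C3 bond order of 1.30 at the transition state, a C2-C9 bond order of 1.31 and a C3-C2 bond order of 1.55.

The future alkyne unit has a C1-C4 bond order of 2.35.

What does the whole path look like? Along the path the bonds change in one stage.

Now we can count the progress of each breaking bond: C5-C4 has made 59% of its change in bond order at the transition state, and C9-C1 has made 61% of its change in bond order.

C9-C1 and C5-C4 are about equally far along at the transition state.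

The two breaking bonds have made 60% of their change in bond order on average at the transition state.

The blind forecast that the transition state would be late holds: the saddle point is late.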